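`[Pd+:2]<-1(<-[P:5](c2ccccc2)(CCC[P:1]1(c1ccccc1)c1ccccc1)c1ccccc1)[CH2:4][CH2:3]c1n(c2cc(Cl)c(Cl)cc2n1)Cc1ccc(C)cc1`

Both sides of this step keep the same frame on our board: Pd2 held by P1 and P5, a chain of methylene groups joining those phosphorus atoms into a chelate ring, phenyl groups on each phosphorus, and on C3 a benzimidazole with chlorines on its benzo ring and a methylbenzyl group on its nitrogen. Only H3, the order of the C3-C4 bond and the way C3 and C4 meet the metal change. Here is the step: `[Pd+:2]<-1(<-[P:5](c2ccccc2)(CCC[P:1]1(c1ccccc1)c1ccccc1)c1ccccc1)[CH2:4][CH2:3]c1n(c2cc(Cl)c(Cl)cc2n1)Cc1ccc(C)cc1>>[PdH+:2]<-1<-2(<-[P:1](c3ccccc3)(c3ccccc3)CCC[P:5]1(c1ccccc1)c1ccccc1)<-[CH2:4]=[CH:3]2c1nc2cc(Cl)c(cc2n1Cc1ccc(cc1)C)Cl`. The step is the loss of a beta hydrogen from a cationic palladium alkyl to the metal. Reading round Pd2 at the start, we find P1, P5 and C4 as drawn bonds, and C3 next along the chain from C4, carrying H3. In the starting complex Pd2 holds bis(diphenylphosphino)propane. The origin of the coordinates and energies is a neural network potential named OrbMol v2. At the start H3 and C3 are held by Pd2 in an agostic contact, which the drawing does not show. The complex is a singly charged cation, taken without a counterion. As drawn, Pd2-H3 forms, and C3-H3 breaks; C3 joins Pd2 as part of the bound alkene.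

The forecaster worked from the drawing, the kind of step and a note on the starting form, with no number in hand. It judged the start to be a tight agostic complex, with the electron-poor cationic metal drawing on the C3-H3 bond at the site opposite P1, and it reasoned that most of the reorganisation had been paid in advance, leaving only a small rotation and slip of the chain and a low barrier. It thought the wide bite of the backbone and the crowding phenyl rings favoured a compact arrangement without adding much strain, the hydride being small. It then weighed the heteroaryl group on C3, which weakened the C3-H3 bond and conjugated with the developing alkene, against its electron-poor ring, a poorer donor, and its bulk beside the benzyl group, which hindered the alkene from settling perpendicular to the coordination plane. It took these effects as roughly cancelling, with a slight net lowering of the barrier. Recalling that hydride-olefin forms at cationic palladium lie close to or slightly above the agostic form, it placed the saddle point late and product-like, with Pd2-H3 contracted almost to a full hydride bond and C3-H3 stretched well past halfway.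

Now we put the calculation on the board. At the start C4 stands across Pd2 from P5, at the end the former H3 from P1; forms with the ligands rearranged were not examined. OrbMol v2 was fitted to ωB97M-V/def2-TZVPD; a small network trained at that level on like steps corrected its electronic energies. With the corrected numbers in hand, we turn to the energies. The measure is gas-phase electronic energy, from the starting minimum. How tall is the barrier? We read off a climb of 4.8 kcal/mol to the saddle point. A single initial conformer stands behind the barrier. On the barrier the forecaster offered 5.0 kcal/mol, which is 0.2 kcal/mol too high. End minus start is -0.1 kcal/mol, too little to call one the lower. Zero-point energy is missing from the electronic energies, while a hydrogen moves in this step. The other steps of the cycle were not computed.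

Next we ask where the moving hydrogen sits at the transition state. C3-H3 is 1.17 Å at the start and 1.66 Å in the transition structure. On C3-H3 in the transition structure the forecaster gave 1.50 Å, which is 0.16 Å too short. Pd2-H3 goes from 1.60 Å in the transition state to 1.57 Å at the end. The forecast of 1.60 Å for Pd2-H3 at the saddle met the computed value. We then trace the carbons that turn into the alkene. Pd2-C3 runs from 2.32 Å at the start to 2.23 Å in the transition state. Pd2-C4 stands at 2.15 Å in the transition state, against 2.03 Å at the start and 2.32 Å at the end. At the start C4-C3 is 1.50 Å, at the saddle point 1.41 Å, at the end 1.36 Å. The phosphorus atoms come last on our board. At the start Pd2-P1 is 2.24 Å, at the saddle point 2.32 Å, at the end 2.36 Å. At the saddle point Pd2-P5 measures 2.28 Å; it is 2.34 Å at the start and 2.23 Å at the end.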